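The azide `C[N:3]=[N+:5]=[N-:7]` carries a methyl group on N3, with N5 in the middle of the chain and N7 at its bare far end. In the alkene `[CH2:8]=[C:6]1CCCC1`, C6 is a ring atom of the cyclopentane and C8 is a methylene end. The whole step is drawn as `C[N:3]=[N+:5]=[N-:7].C1CC[C:6](=[CH2:8])C1>>C[N:3]1[N:5]=[N:7][CH2:8][C:6]12CCCC2`. Two bonds form, N3-C6 and N7-C8. In the product `C[N:3]1[N:5]=[N:7][CH2:8][C:6]12CCCC2`, a new five-membered ring shares C6 with the cyclopentane.

As drawn, from left to right, this step is a 1,3-dipolar cycloaddition of an azide to an alkene.

The forecaster reasoned that the azide would have to bend and that the alkene would give up its pi bond ahead of the new sigma bonds. It thought the alkene lacked any activating substituent. It expected the two ring arms at C6 to help the frontier orbital interaction a little. It also expected them to hinder the approach of N3. It argued that C6 would pay a price in going from trigonal to tetrahedral within a ring. For the overall energy, the forecaster reasoned that two new carbon-nitrogen sigma bonds would come at the cost of one carbon-carbon and one nitrogen-nitrogen pi bond. It expected the gem-dialkyl centre to add a little stabilization to the ring closure.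

A number needs a convention, and here unless something else is named, barriers are counted from the separated molecules and given in electronic energy, in the gas phase, at ωB97M-V/def2-TZVP//B3LYP-D3(BJ)/def2-SVP. The calculation arrives at a barrier that comes to 21.5 kcal/mol above the separated molecules, in electronic energy at ωB97M-V/def2-TZVP//B3LYP-D3(BJ)/def2-SVP in the gas phase. The blind forecast of 27.0 kcal/mol for the barrier in electronic energy above the separated molecules at ωB97M-V/def2-TZVP//B3LYP-D3(BJ)/def2-SVP in the gas phase proved 5.5 kcal/mol too high.

That value is one of several for the same saddle point. The first correction yields a barrier that comes to 22.7 kcal/mol above the separated molecules, in electronic energy with zero-point energy at ωB97M-V/def2-TZVP//B3LYP-D3(BJ)/def2-SVP in the gas phase.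

The enthalpy of activation is the difference in enthalpy between the transition state and the reactants: electronic energy plus zero-point energy, thermal energy and the pressure-volume term.

For this quantity the calculation has a barrier that comes to 22.1 kcal/mol above the separated molecules, in enthalpy at ωB97M-V/def2-TZVP//B3LYP-D3(BJ)/def2-SVP in the gas phase. The next kind of energy is free energy, with a barrier that comes to 34.6 kcal/mol above the separated molecules, in free energy (harmonic, 1 atm) at ωB97M-V/def2-TZVP//B3LYP-D3(BJ)/def2-SVP in the gas phase. The treatment of the low modes enters with a barrier that comes to 35.1 kcal/mol above the separated molecules, in free energy (low modes after Grimme, 1 atm) at ωB97M-V/def2-TZVP//B3LYP-D3(BJ)/def2-SVP in the gas phase. A change of standard state yields a barrier that comes to 32.7 kcal/mol above the separated molecules, in free energy (harmonic, 1 M) at ωB97M-V/def2-TZVP//B3LYP-D3(BJ)/def2-SVP in the gas phase. With both changes in place, the count comes to a barrier that comes to 33.2 kcal/mol above the separated molecules, in free energy (low modes after Grimme, 1 M) at ωB97M-V/def2-TZVP//B3LYP-D3(BJ)/def2-SVP in the gas phase.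

Every count so far has begun at the separated molecules. The other starting point is the complex of the two partners, the minimum at the reactant end of the path. From there the calculation reaches a barrier that comes to 25.9 kcal/mol above the complex of the two partners, in electronic energy at ωB97M-V/def2-TZVP//B3LYP-D3(BJ)/def2-SVP in the gas phase. The same start yields a barrier that comes to 28.5 kcal/mol above the complex of the two partners, in free energy (harmonic, 1 atm) at ωB97M-V/def2-TZVP//B3LYP-D3(BJ)/def2-SVP in the gas phase.

The path ends at the product. It shows a reaction energy that comes to -26.3 kcal/mol between the minima at the two ends of the path, in electronic energy at ωB97M-V/def2-TZVP//B3LYP-D3(BJ)/def2-SVP in the gas phase. The geometry's own method gives a reaction energy that comes to -21.3 kcal/mol between the minima at the two ends of the path, in electronic energy at B3LYP-D3(BJ)/def2-SVP in the gas phase. The full step has a reaction energy that comes to -31.0 kcal/mol between the separate, relaxed molecules of the two sides, in electronic energy at ωB97M-V/def2-TZVP//B3LYP-D3(BJ)/def2-SVP in the gas phase. The blind forecast of -22.0 kcal/mol for the reaction energy in electronic energy between the separate, relaxed molecules of the two sides at ωB97M-V/def2-TZVP//B3LYP-D3(BJ)/def2-SVP in the gas phase proved 9.0 kcal/mol too high.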